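`Cl[C:2]1=[CH:8][CH:1]=[CH:7]CC1.[CH2:4]=[CH2:5]`

Six atoms form the ring in which the bonds change: C2, C8, C1 and C7 of the chlorinated diene `ClC1=CC=CCC1`, and C4 and C5 of ethene `C=C`. The labelled reaction is `Cl[C:2]1=[CH:8][CH:1]=[CH:7]CC1.[CH2:4]=[CH2:5]>>Cl[C@@:2]12CC[C@@H:7]([CH:1]=[CH:8]1)[CH2:5][CH2:4]2`. Chlorine stands on C2, one end of the diene unit, while the other end, C7, bears a hydrogen. Two bonds form: C2-C4 closes at the chlorine-bearing carbon, and C7-C5 closes at the other terminus. Within the diene, C2-C8 drops to a single bond, C1-C7 drops to a single bond, and C8-C1 rises to a double bond. In ethene, C4-C5 drops to a single bond. The product `Cl[C@:2]12[CH:8]=[CH:1][C@H:7](CC1)[CH2:5][CH2:4]2` is bicyclic, with C2 and C7 as bridgeheads.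

All this belongs to one saddle point. How high does it lie, and above what? Two molecules come together here, so the count can start from the partners held apart or from the complex that they form. Does the choice of starting point change the quoted value, and by how much? What do other levels of theory give for the same geometries?

A convention is needed before any value: energies are given in electronic energy at ωB97M-V/def2-TZVP//B3LYP-D3(BJ)/def2-SVP in the gas phase, unless something else is named, and a barrier is counted from the separated molecules. Under this convention the calculation finds a barrier in electronic energy above the separated molecules at ωB97M-V/def2-TZVP//B3LYP-D3(BJ)/def2-SVP in the gas phase that comes to 22.2 kcal/mol. The same saddle point, referred to the other starting point, has a barrier in electronic energy above the complex of the two partners at ωB97M-V/def2-TZVP//B3LYP-D3(BJ)/def2-SVP in the gas phase that comes to 25.1 kcal/mol.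

How far apart do the two starting points lie? In the calculation, counted from the complex of the two partners the barrier in electronic energy at B3LYP-D3(BJ)/def2-SVP in the gas phase is 4.6 kcal/mol higher than counted from the separated molecules. The depth of the complex is no sharp number here: in a double-zeta basis close partners borrow each other's basis functions, and that lowers both the complex and the transition state by a few kcal/mol against the separated molecules.

What remains is the method applied to these structures: with the saddle point and the minima on both sides kept as optimised at B3LYP-D3(BJ)/def2-SVP, the barrier in electronic energy above the separated molecules in the gas phase comes to 16.0 kcal/mol at B3LYP-D3(BJ)/def2-SVP, 15.7 kcal/mol at B3LYP-D3(BJ)/6-31G(d), 22.3 kcal/mol at ωB97X-D/6-311+G(d,p), 23.9 kcal/mol at ωB97X-D/def2-TZVP and 22.2 kcal/mol at ωB97M-V/def2-TZVP. How far does each value stand from its reference? As computed, going from B3LYP-D3(BJ)/def2-SVP to B3LYP-D3(BJ)/6-31G(d)//B3LYP-D3(BJ)/def2-SVP, in electronic energy in the gas phase, moves the barrier, counted from the separated molecules, by 0.3 kcal/mol, which counts as about the same. In the next case, going from B3LYP-D3(BJ)/def2-SVP to ωB97X-D/6-311+G(d,p)//B3LYP-D3(BJ)/def2-SVP, in electronic energy in the gas phase, raises the barrier, counted from the separated molecules, by 6.3 kcal/mol. Finally, going from B3LYP-D3(BJ)/def2-SVP to ωB97X-D/def2-TZVP//B3LYP-D3(BJ)/def2-SVP, in electronic energy in the gas phase, raises the barrier, counted from the separated molecules, by 7.9 kcal/mol.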